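`CC[N+:4](=[CH2:8])[O-:6].C/[CH:2]=[CH:3]/[N+](=O)[O-]`

What stands on the reacting atoms? N4 carries an ethyl group and stands between the methylene end C8 and O6; N4 bears the positive formal charge and O6 the negative one. On the other molecule, C2 carries a methyl group and C3 carries the nitro group. The whole change as drawn is `CC[N+:4](=[CH2:8])[O-:6].C/[CH:2]=[CH:3]/[N+](=O)[O-]>>CC[N:4]1[CH2:8][C@@H:2](C)[C@H:3]([N+](=O)[O-])[O:6]1`.

As drawn, from left to right, this step is a 1,3-dipolar cycloaddition of a nitrone to an alkene.

Which bonds change? C8-C2 and O6-C3 form as new bonds. C8-N4 drops to a single bond, and C2-C3 drops to a single bond. The product holds a ring of five atoms, namely N4, C8, C2, C3 and O6, with the nitro group on C3 and the methyl group on C2. The transition state on this path is exo.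

What would one look for from the structures alone? The forecaster reasoned that the nitrone and the nitro-bearing alkene were well matched in polarity, and it thought that this match would lower the barrier. It reasoned that an electronic barrier would leave out the loss of translational and rotational freedom. The forecaster reasoned that two pi bonds would be traded for two sigma bonds, and it expected an exothermic step. It thought that the closed ring, the weak nitrogen-oxygen bond and the lost conjugation between nitro group and alkene would temper that gain.

How high is the barrier, then? For all that comes now, here the level is ωB97M-V/def2-TZVP//B3LYP-D3(BJ)/def2-SVP in the gas phase, energies are told in electronic energy and a barrier is measured from the separated molecules, save where something else is named. The calculation finds a 9.6 kcal/mol barrier at ωB97M-V/def2-TZVP//B3LYP-D3(BJ)/def2-SVP in the gas phase, in electronic energy, above the separated molecules. On this climb, the blind forecast of 11.0 kcal/mol for the barrier in electronic energy above the separated molecules at ωB97M-V/def2-TZVP//B3LYP-D3(BJ)/def2-SVP in the gas phase came out 1.4 kcal/mol too high, which counts as a hit.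

What becomes of that number as the vibrations enter? The first rung of the ladder is an 11.2 kcal/mol barrier at ωB97M-V/def2-TZVP//B3LYP-D3(BJ)/def2-SVP in the gas phase, in electronic energy with zero-point energy, above the separated molecules. The second is a 10.5 kcal/mol barrier at ωB97M-V/def2-TZVP//B3LYP-D3(BJ)/def2-SVP in the gas phase, in enthalpy, above the separated molecules. The third is a 24.3 kcal/mol barrier at ωB97M-V/def2-TZVP//B3LYP-D3(BJ)/def2-SVP in the gas phase, in free energy (harmonic, 1 atm), above the separated molecules.

What if the soft vibrations are treated differently? The treatment of low modes after Grimme gives each vibration an entropy between that of a harmonic oscillator and that of a free rotor, the closer to the rotor the softer the vibration, while zero-point energy and enthalpy stay harmonic. That treatment gives a 24.7 kcal/mol barrier at ωB97M-V/def2-TZVP//B3LYP-D3(BJ)/def2-SVP in the gas phase, in free energy (low modes after Grimme, 1 atm), above the separated molecules.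

Which standard state is meant? This is the remaining choice on the ladder. The harmonic treatment then gives a 22.5 kcal/mol barrier at ωB97M-V/def2-TZVP//B3LYP-D3(BJ)/def2-SVP in the gas phase, in free energy (harmonic, 1 M), above the separated molecules. The treatment of low modes then gives a 22.8 kcal/mol barrier at ωB97M-V/def2-TZVP//B3LYP-D3(BJ)/def2-SVP in the gas phase, in free energy (low modes after Grimme, 1 M), above the separated molecules.

Where does the step lead? The path shows a reaction energy of -21.4 kcal/mol at B3LYP-D3(BJ)/def2-SVP in the gas phase, in electronic energy, between the minima at the two ends of the path. It also shows a reaction energy of -27.9 kcal/mol at ωB97M-V/def2-TZVP//B3LYP-D3(BJ)/def2-SVP in the gas phase, in electronic energy, between the minima at the two ends of the path. The step shows a reaction energy of -36.9 kcal/mol at ωB97M-V/def2-TZVP//B3LYP-D3(BJ)/def2-SVP in the gas phase, in electronic energy, between the separate, relaxed molecules of the two sides. The blind forecast of -27.0 kcal/mol for the reaction energy in electronic energy between the separate, relaxed molecules of the two sides at ωB97M-V/def2-TZVP//B3LYP-D3(BJ)/def2-SVP in the gas phase came out 9.9 kcal/mol too high.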